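`CC(=O)O[C:7]1=[CH:3][CH:8]=[CH:5][C@H:9]1[SiH:2](C)C`

Si2-C5 has to be made and Si2-C9 has to be broken in `CC(=O)O[C:7]1=[CH:3][CH:8]=[CH:5][C@H:9]1[SiH:2](C)C>>CC(=O)O[C:7]1=[CH:9][C@H:5]([SiH:2](C)C)[CH:8]=[CH:3]1`.

The step drawn here, read from left to right, is a [1,5]-sigmatropic shift of a silyl group around a cyclopentadiene ring.

What is the reactant? It is a cyclopentadiene, a ring of five carbons that runs C7, C3, C8, C5, C9 and closes back on C7. Two of its ring bonds are drawn double, C3-C7 and C5-C8. C9 is the one saturated ring carbon.

What sits at the atoms that react? C9 bears one hydrogen and the dimethylsilyl group, and it is a stereocentre as drawn. Its ring neighbours are C7 and C5. C5 bears one hydrogen. Si2 bears one hydrogen and two methyl groups, and its only bond to the ring is the one to C9.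

What else stands on the ring? C7 bears an acetoxy group through oxygen and carries no hydrogen. C3 and C8 bear one hydrogen each. The acetoxy group has no bond on the list of changes.

What becomes of the ring bonds? C9-C7 rises to a double bond, and C8-C3 rises to a double bond. C5-C8 drops to a single bond, and C3-C7 drops to a single bond.

What is new in the product? The dimethylsilyl group now stands on C5, which is the saturated ring carbon and the stereocentre, with one hydrogen beside the silyl group. C9 now bears only its hydrogen and is a member of a ring double bond.

Geometries from B3LYP-D3(BJ)/def2-SVP; on them electronic energies in the gas phase, barriers from the reactant at its lowest located minimum. This step's barrier is 13.2 kcal/mol at M06-2X/def2-TZVP and 14.4 kcal/mol at ωB97M-V/def2-TZVP: it moves by +1.2 kcal/mol. Among the 212 steps of its class computed alike the median move is +1.0 kcal/mol; between +0.7 kcal/mol and +1.1 kcal/mol lie eight of ten: this step lies over the upper end of that span. The barrier at M06-2X/def2-TZVP with the class's median added came within 0.3 kcal/mol of the barrier at ωB97M-V/def2-TZVP in eight of ten or more of these steps: allow for as much on a next step of the class. On this step itself 13.2 kcal/mol with the median added gives 14.2 kcal/mol, 0.2 kcal/mol from the 14.4 kcal/mol at ωB97M-V/def2-TZVP: within that allowance.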